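The first thought on seeing `CCC(=O)c1cccc(-[c:6]2[n:3][s:8][c:9](=O)[o:5]2)c1>>CCC(=O)c1cccc([C:6]#[N+:3][S-:8])c1.O=[C:9]=[O:5]` would be of a five-membered heteroring that comes apart in one thermal event. As drawn, from left to right, this step is a loss of carbon dioxide from a 1,3,4-oxathiazol-2-one to a nitrile sulfide. The ring of the reactant `CCC(=O)c1cccc(-[c:6]2[n:3][s:8][c:9](=O)[o:5]2)c1` has five members: C6, N3, S8, C9 and O5. C6 carries the benzene ring, and that benzene ring bears a propanoyl group meta to the heteroring. C9 is the carbonyl carbon of the heteroring: it is bonded to S8 and O5 and carries an exocyclic oxygen. Two bonds break as drawn, C6-O5 and S8-C9. The product `CCC(=O)c1cccc([C:6]#[N+:3][S-:8])c1` has a triple bond between C6 and N3, a formal positive charge on N3 and a formal negative charge on S8. O5 leaves with C9 in `O=C=O`.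

The forecaster pictured both ring bonds breaking in a single concerted but asynchronous event. The forecaster reasoned that the aryl group on C6 would conjugate with the developing triple bond and would stabilize the nitrile sulfide fragment. The propanoyl group was thought to withdraw electrons and to diminish that stabilization only slightly. The forecaster expected a barrier typical of aryl oxathiazolones, and it argued that only strong heating would drive the step. The forecaster assumed that the nitrile sulfide would be a high-energy dipole, so that the step would cost electronic energy despite the release of very stable carbon dioxide. The forecaster inferred that the transition state should be displaced toward the products. The forecaster judged S8-C9 to be the weaker and longer ring bond, and it expected that bond to stretch further at the saddle point. The forecaster expected C6-O5 to keep partial bonding at that stage. The carbonyl carbon C9 should begin to linearize toward carbon dioxide at the same stage. The forecaster judged that both bonds would be substantially but incompletely broken, with both fragments already recognizable. The forecaster concluded that the transition state would be central.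

The energies come next, and barriers are counted from the reactant at its lowest located minimum; unless something else is named they are given in electronic energy with zero-point energy, in the gas phase, at B3LYP-D3(BJ)/def2-SVP. The two sides of the equation stand apart by a reaction energy in electronic energy with zero-point energy between the separate, relaxed molecules of the two sides at B3LYP-D3(BJ)/def2-SVP in the gas phase that comes to 12.6 kcal/mol. The calculation gives the step a 33.5 kcal/mol barrier in electronic energy with zero-point energy above the reactant at its lowest located minimum at B3LYP-D3(BJ)/def2-SVP in the gas phase. The blind forecast of 33.0 kcal/mol for the barrier in electronic energy with zero-point energy above the reactant at its lowest located minimum at B3LYP-D3(BJ)/def2-SVP in the gas phase came out 0.5 kcal/mol too low, which counts as a hit.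

The geometry of the breaking ring comes next. The optimised structures have a C6-O5 distance of 1.37 Å at the reactant end of the path and a C6-O5 distance of 2.05 Å at the transition state. The forecast of 1.95 Å for C6-O5 came out 0.10 Å too short, which counts as a hit. For the other breaking bond the corresponding figures are an S8-C9 distance of 1.79 Å at the reactant end of the path and an S8-C9 distance of 2.19 Å at the transition state. The forecast of 2.35 Å for S8-C9 came out 0.16 Å too long. The guess that S8-C9 would stretch further does not hold: C6-O5 has lengthened more at the transition state.

Electronic measures describe the same structures, and the charges are IAO charges and the bond orders are of Wiberg's kind, in the IAO basis. The bond order of C6-O5 at the transition state, 0.27, is smaller than that of S8-C9, 0.53. Elsewhere in the ring the structure has a C6-N3 bond order of 2.22 at the transition state and a C9-O5 bond order of 1.54. The charges of the two ends of the climb can be set side by side. The sulfur atom moves from a charge of 0.35 e on S8 at the reactant end of the path to a charge of 0.12 e on S8 at the transition state. The ring oxygen moves from a charge of -0.30 e on O5 at the reactant end of the path to a charge of -0.44 e on O5 at the transition state. The carbonyl carbon moves from a charge of 0.37 e on C9 at the reactant end of the path to a charge of 0.51 e on C9 at the transition state.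

How far has each breaking bond come? C6-O5 has made 74% of its change in bond order, and S8-C9 has made 49% of its change in bond order. On average the two breaking bonds stand at 62% of their change in bond order. The path has a single stage, and along the path C6-O5 changes before S8-C9. The blind forecast that the transition state would be central does not hold: this is a late transition state. On the same geometries the more reliable ωB97M-V/def2-TZVP puts this step's barrier 7.3 kcal/mol higher than B3LYP-D3(BJ)/def2-SVP does. ωB97M-V/def2-TZVP also gives this step a reaction energy of +20.0 kcal/mol with zero-point energy, though it may overshoot there.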